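In the reactant `C[C:3](C)(C)[C:2](N)(N)[NH:1][CH3:9]`, the central carbon C2 bears two amino groups, a tert-butyl group attached through its quaternary carbon C3, and the nitrogen N1, which carries one hydrogen and the methyl carbon C9; H9 is one of the three hydrogens on C9. The step as drawn is `C[C:3](C)(C)[C:2](N)(N)[NH:1][CH3:9]>>N[C-:2](N)[NH+:1]=[CH2:9].C[CH:3](C)C`. In this step, as in every member of its class, a carbon-hydrogen bond forms, a carbon-carbon bond breaks, a carbon-hydrogen bond breaks and a carbon-nitrogen single bond becomes a double bond; the members are steps that start from one molecule, all from two public data sets and recomputed here. The class takes in which changing bonds share an atom and leaves out all else in a structure; in size the members go up to 10 non-hydrogen atoms. One molecule gives two here. C9-H9 breaks and C3-H9 forms, which takes H9 from the methyl carbon on N1 to the quaternary carbon of the tert-butyl group. C2-C3 breaks, which separates that tert-butyl group from C2. The changing bonds link the atoms N1, C9, H9, C3 and C2 in one row, and N1 is bonded to C2 in the reactant. The product `C[CH:3](C)C` is isobutane, in which C3 bears the former H9 beside its three methyl groups. In the other product, `[CH2:9]=[NH+:1][C-:2](N)N`, C9 is a methylene end with two hydrogens, doubly bonded to N1. N1 bears a formal positive charge, and C2, now attached only to N1 and the two amino groups, bears a formal negative charge. Both barriers count from the minimum at the reactant end of the path, at B3LYP-D3(BJ)/def2-SVP in the gas phase, with geometries and harmonic frequencies of that level; in this class one molecule passes through the saddle point. At absolute zero the vibrations still hold energy, the zero-point energy; its change up to the saddle point corrects the electronic barrier. -6.5 kcal/mol: that is the correction of this step, whose barrier is 65.8 kcal/mol in electronic energy and 59.3 kcal/mol with zero-point energy. Among 69 steps of this class the correction runs from -6.5 kcal/mol to -4.4 kcal/mol in four cases of five, with -5.8 kcal/mol as its median; the step told here lies at the lower end of that range. With 5.8 kcal/mol taken off, the electronic barrier met the barrier with zero-point energy within 1.4 kcal/mol in at least four of five counted steps; the same serves for a further step of the class. What the median correction gives here, 60.0 kcal/mol, misses the computed 59.3 kcal/mol by 0.7 kcal/mol: inside the margin.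

How often such an estimate holds was counted on some computed cases of the class; for further cases it may hold less often.

B3LYP-D3(BJ)/def2-SVP puts this step's electronic barrier too low: on the same geometries ωB97M-V/def2-TZVP gives 77.3 kcal/mol.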